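How does the step `CC(=O)C[S:4][O:9][CH2:2][C:8]#[CH:3]>>CC(=O)C[S@:4]([CH:3]=[C:8]=[CH2:2])=[O:9]` run from one end to the other, and how high is its barrier?

Start with what the drawing shows. On the left, S4 carries a methylene group that leads on to a ketone, and its other neighbour is O9. O9 is bonded to C2, a methylene carbon. C2 is joined to C8, and C8 is triple-bonded to C3, the terminal carbon that bears one hydrogen. On the right, S4 still holds the same ketone side chain and O9, and it is now bonded to C3 as well. C8 has become the central carbon of an allene, with C2 as its methylene end.

So C3-S4 forms and C2-O9 breaks. As drawn, C8-C2 rises to a double bond, and O9-S4 rises to a double bond too, while C3-C8 drops from a triple to a double bond. S4, O9, C2, C8 and C3 are the five atoms of the ring at the transition state.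

The step drawn here, read from left to right, is a [2,3]-sigmatropic rearrangement of a propargylic sulfenate to an allenyl sulfoxide.

From the structures one would expect no charge separation around that ring, so no intermediate and no second stage should appear. The forecaster reasoned that a strong sulfur-oxygen double bond and a carbon-sulfur bond would outweigh the bonds lost, so it expected a strongly exothermic step. Such a step should have an early transition state. The forecaster assumed that the two bond changes would be coupled through the cyclic array, so it expected them to change together. The forecaster judged the step to be facile, and it expected a barrier to match.

Now to the path. For what comes, unless something else is named, an energy here is an electronic energy at B3LYP-D3(BJ)/def2-SVP in the gas phase, and a barrier is counted from the minimum at the reactant end of the path. For the bonds, by bond order is meant the Wiberg bond order in the IAO basis.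

The blind forecast that the path would run in one stage holds: the path has a single stage.

Now watch C3-S4 and C2-O9: 3% into the stretch of the path in which the bonds change, the electronic energy at B3LYP-D3(BJ)/def2-SVP in the gas phase stands at 10.9 kcal/mol above the minimum at the reactant end of the path; C3-S4 is 2.88 Å long (bond order 0.04), C2-O9 is 1.47 Å long (0.88).

Where does the transition state lie? The transition state lies at 44% of the stretch of the path in which the bonds change. The blind forecast that the transition state would be early does not hold: the two forming and breaking bonds have made 49% of their change in bond order at the transition state, on average: by that measure (under 40% early, over 60% late) it is central; where it lies on the way, in per cent of the stretch, is another measure.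

How high is the climb to that point? The calculation puts it at a barrier of 24.1 kcal/mol in electronic energy above the minimum at the reactant end of the path at ωB97M-V/def2-TZVP//B3LYP-D3(BJ)/def2-SVP in the gas phase. Next comes a barrier of 22.6 kcal/mol in electronic energy above the minimum at the reactant end of the path at B3LYP-D3(BJ)/def2-SVP in the gas phase. The blind forecast of 17.0 kcal/mol for the barrier in electronic energy above the minimum at the reactant end of the path at B3LYP-D3(BJ)/def2-SVP in the gas phase lies 5.6 kcal/mol under the calculated value.

Do C3-S4 and C2-O9 change together or one after the other? The blind forecast that the two bonds would change together along the path is left without a verdict here. C3-S4 is half changed at 47% of the stretch of the path in which the bonds change, and C2-O9 is half changed at 42% of that stretch.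

Then take C3-S4 and C2-O9 once again: 75% into the stretch of the path in which the bonds change, the electronic energy at B3LYP-D3(BJ)/def2-SVP in the gas phase stands at 15.5 kcal/mol above the minimum at the reactant end of the path; C3-S4 is 1.98 Å long (bond order 0.69), C2-O9 is 2.38 Å long (0.13).

The point at 75% of that stretch is not the path's end: its energy stands 10.1 kcal/mol above the minimum at the product end of the path. Between the two minima the calculation finds a reaction energy of 5.4 kcal/mol in electronic energy between the minima at the two ends of the path at B3LYP-D3(BJ)/def2-SVP in the gas phase. A basis as small as def2-SVP describes oxidised sulfur poorly. B3LYP-D3(BJ)/def2-SVP puts this step's reaction energy too high: on the same geometries ωB97M-V/def2-TZVP gives -3.0 kcal/mol. In electronic energy the step is therefore downhill, not uphill.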